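Right, one molecule, one step, and I take it piece by piece. I start at the reactant end of the path, with the structure as drawn: `C1CC1C[CH2:8][N+:1]#[C-:5]`. What do I have? A three-membered carbon ring. A chain of two carbons attached to that ring. C8 is the outer carbon of the chain. C8 is bonded to N1, and N1 carries the formal plus charge. N1 is triple-bonded to C5, which carries the formal minus charge and has no other neighbour. That is the whole reactive end.

Now the other side: `C1CC1C[CH2:8][C:5]#[N:1]`. The ring and the chain are drawn as before. C8 is now bonded to C5, C5 is triple-bonded to N1, N1 is the terminal atom, and the formal charges are gone. I count atoms: six carbons and one nitrogen on both sides. Nothing is added and nothing leaves. As drawn, from left to right, this step is a rearrangement of an isocyanide to a nitrile.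

I list the changes. C8-C5 forms. C8-N1 breaks. That makes one new bond and one lost bond, and the ring stays off the list. The triple link between N1 and C5 is drawn on both sides, so I leave it alone.

Two things are open. Where on the path does the transition state lie? And do the two bonds change together or one after the other? I also want the height of the climb, and the energy of the whole step. I settle none of this yet. I walk the path.

Before I read any structure along the way, I fix my terms. Bond orders are Wiberg bond orders in the IAO basis. For the energies, unless something else is named, an energy here is an electronic energy at B3LYP-D3(BJ)/def2-SVP in the gas phase, and a barrier is counted from the minimum at the reactant end of the path.

I look at C8 and its two partners, N1 and C5, at the top of the climb. There, at 57% of the stretch of the path in which the bonds change the electronic energy at B3LYP-D3(BJ)/def2-SVP in the gas phase is 43.4 kcal/mol above the minimum at the reactant end of the path, with C8-C5 at 1.81 Å (bond order 0.54), C8-N1 at 1.86 Å (0.45). Now I place that point. The transition state comes at 57% of the stretch of the path in which the bonds change, and judged by how far the bond changes have come, the transition state is central.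

How high is the top? The step has a barrier in electronic energy above the minimum at the reactant end of the path at B3LYP-D3(BJ)/def2-SVP in the gas phase that comes to 43.4 kcal/mol. Right beside it stands a barrier in electronic energy above the minimum at the reactant end of the path at ωB97M-V/def2-TZVP//B3LYP-D3(BJ)/def2-SVP in the gas phase that comes to 37.8 kcal/mol.

Now the two bonds. I take each on its own and ask where its change is placed along the stretch. C8-C5 reaches half of its change at 57% of the stretch of the path in which the bonds change. For the other bond, C8-N1 reaches half of its change at 51% of that stretch. One more question about the profile: how many stages are there? The path runs in one stage.

Past the top, I look once again at the same two pairs of atoms, near the close of the stretch. Here, at 98% of the stretch of the path in which the bonds change the electronic energy at B3LYP-D3(BJ)/def2-SVP in the gas phase is 18.9 kcal/mol above the minimum at the reactant end of the path, with C8-C5 at 1.54 Å (bond order 0.97), C8-N1 at 2.25 Å (0.06). The point at 98% of that stretch is not the path's end: its energy stands 39.0 kcal/mol above the minimum at the product end of the path. The calculation gives a reaction energy of -20.1 kcal/mol in electronic energy between the minima at the two ends of the path at B3LYP-D3(BJ)/def2-SVP in the gas phase.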